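The forecaster could see the structures, the bonds that change, the level and the medium. It could see no number of the calculation. I have the same drawing in front of me, and I start from there. The step is `N#CC[C:9]#[N+:3][S-:6].COC(=O)[C:7](SC)=[CH2:8]>>COC(=O)[C@:7]1(SC)[S:6][N:3]=[C:9](CC#N)[CH2:8]1`.

As drawn, from left to right, this step is a 1,3-dipolar cycloaddition of a nitrile sulfide to an alkene.

Partner A is `N#CC[C:9]#[N+:3][S-:6]`, which bears N3, S6 and C9, and partner B is `[CH2:8]=[C:7](SC)C(=O)OC`, which bears C7 and C8.

I read off the atoms one by one. N3 sits between C9 and S6. C9 also carries a methylene that bears the cyano group. C7 carries the ester group and the methylthio group. C8 is a bare methylene end. Two bonds form: C9-C8 and S6-C7. C8-C7 drops to a single bond. The product holds a five-membered ring. Its ring runs through C7, S6, N3, C9 and C8. In the product, N3 and C9 are joined by a double bond. That much is certain from the drawing alone.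

Now the forecast. The forecaster reasoned from the alkene outward. It reasoned that the methylthio group should push electron density toward C8. It thought the ester group would withdraw from C7. It judged that C8 would be the nucleophilic end of the alkene. It reasoned that C9 would be the electrophilic end of the dipole. The forecaster expected that match to bring C9-C8 on ahead. It expected S6-C7 to stay long at the transition state, since that bond would have to reach the fully substituted C7. It pictured the transition state midway along the path. It reasoned that the dipole would be reactive and that the alkene would be activated. It concluded that the free-energy cost should come chiefly from the entropy lost on binding the two partners. It guessed a barrier and a length for each forming bond.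

I set that down and turn to the calculation, one item at a time.

I start with the path. The path has a single stage. The transition state has a single imaginary frequency of 271i cm-1. Of the stretching of the two forming bonds in the imaginary mode, C9-C8 makes up 90%.

I take C9-C8 now. The path ends with a C9-C8 distance of 1.51 Å at the product end of the path. The optimised structure has a C9-C8 distance of 2.24 Å at the transition state. The forecast of 2.20 Å for C9-C8 came out 0.04 Å too short, which counts as a hit.

Then S6-C7. The ring closes with an S6-C7 distance of 1.90 Å at the product end of the path. The calculation has an S6-C7 distance of 3.22 Å at the transition state. The forecast of 2.62 Å for S6-C7 came out 0.60 Å too short.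

How far have the bonds come? By bond order is meant the Wiberg bond order in the IAO basis, by charge the IAO charge, at B3LYP-D3(BJ)/def2-SVP. The forming pair shows a bond order of 0.25 for C9-C8 at the transition state and a bond order of 0.11 for S6-C7. The multiple bonds of the partners stand at a bond order of 2.21 for C9-N3 and a bond order of 1.59 for C8-C7. Along the path S6-C7 lags behind C9-C8. C9-C8 stands at 26% of its change in bond order at the transition state. S6-C7 stands at 12% of its change in bond order. The step carries a synchronicity of 0.65 at the transition state. On average the two forming bonds stand at 19% of their change in bond order at the transition state. The blind forecast that the transition state would be central does not hold: this is an early transition state.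

Now the energies. Energies are given in free energy (low modes after Grimme, 1 atm) at B3LYP-D3(BJ)/def2-TZVP//B3LYP-D3(BJ)/def2-SVP in the gas phase, unless something else is named, and a barrier is counted from the complex of the two partners.

The cost of deforming the two partners comes up here. I start with an electronic distortion energy of partner A of 7.4 kcal/mol at B3LYP-D3(BJ)/def2-SVP in the gas phase. Beside it stands an electronic distortion energy of partner B of 3.2 kcal/mol at B3LYP-D3(BJ)/def2-SVP in the gas phase. Then comes an electronic interaction energy of -16.1 kcal/mol between the two distorted partners at the transition state at B3LYP-D3(BJ)/def2-SVP in the gas phase.

I look at the whole step next. It ends with a reaction energy in free energy (low modes after Grimme, 1 atm) between the minima at the two ends of the path at B3LYP-D3(BJ)/def2-TZVP//B3LYP-D3(BJ)/def2-SVP in the gas phase that comes to -31.6 kcal/mol.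

One question remains, and it is how high the climb is. The calculation gives a barrier of 7.7 kcal/mol in free energy (low modes after Grimme, 1 atm) above the complex of the two partners at B3LYP-D3(BJ)/def2-TZVP//B3LYP-D3(BJ)/def2-SVP in the gas phase. The blind forecast of 17.0 kcal/mol for the barrier in free energy (low modes after Grimme, 1 atm) above the complex of the two partners at B3LYP-D3(BJ)/def2-TZVP//B3LYP-D3(BJ)/def2-SVP in the gas phase came out 9.3 kcal/mol too high. For steps of this kind the more reliable ωB97M-V/def2-TZVP puts the reaction energy about 11 kcal/mol lower than B3LYP-D3(BJ)/def2-TZVP does, which would make it about -43 kcal/mol in free energy for this step.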